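What could the forecaster see, and what could it not? It had the drawn structures and the bonds that change, and it saw no number of the calculation. The reaction as drawn is `c1c[c:6]([N:2]=[N+:9]=[N-:8])[n:3]cc1C1CCCC1>>c1c[c:6]2[n:2][n:9][n:8][n:3]2cc1C1CCCC1`. The step drawn here, read from left to right, is an azide-tetrazole ring closure.

Read the drawing before anything else. A six-membered pyridine ring carries the azide group on C6, beside the ring nitrogen N3. The chain runs from C6 through N2 and N9 to the terminal nitrogen N8. A cyclopentyl group stands on the ring carbon para to C6. In the product a five-membered ring is fused to the six-membered ring. One bond must form for that: N3-N8 forms, and no bond is drawn as breaking.

What could somebody reason from that alone? The forecaster reasoned that the lone pair on N3 would attack the terminal nitrogen N8. It reasoned that the cost would lie in the bending of the azide and in the stabilisation lost by the pyridine ring. It expected the new ring to give part of that back. It guessed a figure for the barrier from these costs. The forecaster pictured the gap between N3 and N8 narrowing from the open form toward the final bond. It guessed a value for that gap at the transition state. It concluded that the transition state would be central.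

Three things have to be known now: the height of the climb, the distance at the top, and where the top lies on the path. Before any energy can be weighed, its terms must be set down: the level is ωB97M-V/def2-TZVP//B3LYP-D3(BJ)/def2-SVP in the gas phase and the energies are given in free energy (low modes after Grimme, 1 M), unless something else is named; a barrier is counted from the reactant at its lowest located minimum.

How high is the climb, then? The calculation gives a barrier of 20.1 kcal/mol in free energy (low modes after Grimme, 1 M) above the reactant at its lowest located minimum at ωB97M-V/def2-TZVP//B3LYP-D3(BJ)/def2-SVP in the gas phase. The blind forecast of 22.0 kcal/mol for the barrier in free energy (low modes after Grimme, 1 M) above the reactant at its lowest located minimum at ωB97M-V/def2-TZVP//B3LYP-D3(BJ)/def2-SVP in the gas phase was 1.9 kcal/mol too high, which counts as a hit. And does the closed ring end up below the open azide? Computed for the two sides, the step has a reaction energy of -3.4 kcal/mol in free energy (low modes after Grimme, 1 M) between the separate, relaxed molecules of the two sides at ωB97M-V/def2-TZVP//B3LYP-D3(BJ)/def2-SVP in the gas phase.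

Next comes the distance that the whole step turns on. What does the new bond have to reach? The closed ring has N3-N8 at 1.35 Å at the product end of the path. On the way there, the optimised structure has N3-N8 at 1.99 Å at the transition state. The forecast of 2.05 Å for N3-N8 was 0.06 Å too long, which counts as a hit.

A distance is one thing; how much bond stands at that distance is another. For that question, the charges are IAO charges and the bond orders are of Wiberg's kind, in the IAO basis, at B3LYP-D3(BJ)/def2-SVP. Do the two nitrogens change in charge on the way? N3 carries a charge of -0.31 e on N3 at the reactant end of the path, against a charge of -0.18 e on N3 at the transition state. N8 carries a charge of -0.14 e on N8 at the reactant end of the path, against a charge of -0.08 e on N8 at the transition state.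

What do the bonds themselves say? The three that change stand as N3-N8 with a bond order of 0.44, C6-N2 with a bond order of 1.17 and N9-N8 with a bond order of 2.09. How far has the new bond come? N3-N8 stands at 36% of its change in bond order. Is there anything between the two ends besides this one crossing? The path has a single stage. As for where the crossing stands on the path, the blind forecast that the transition state would be central does not hold: the transition state is early.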